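`[CH:2]#[N+:5][S-:7].c1ccc([C:4](c2ncco2)=[O:6])cc1`

A phenyl ring and an oxazole ring flank the carbonyl carbon C4 in the reaction `[CH:2]#[N+:5][S-:7].c1ccc([C:4](c2ncco2)=[O:6])cc1>>c1ccc([C@@:4]2(c3ncco3)[CH:2]=[N:5][S:7][O:6]2)cc1`. As drawn, from left to right, this step is a 1,3-dipolar cycloaddition of a nitrile sulfide to a carbonyl group. This way round is one of two ways in which these two partners could add; calculation alone does not settle which way such partners take in an experiment. The nitrile sulfide `[CH:2]#[N+:5][S-:7]` is a chain of three heavy atoms: C2, which carries one hydrogen and no other substituent, N5 in the middle with a formal positive charge, and S7 at the other end with a formal negative charge. The ketone `c1ccc([C:4](c2ncco2)=[O:6])cc1` has C4 doubly bonded to O6. The phenyl ring is attached to C4 through one of its ring carbons, and the oxazole ring through the carbon that lies between its nitrogen and its oxygen, which places both of those ring atoms two bonds from C4. The product `c1ccc([C@@:4]2(c3ncco3)[CH:2]=[N:5][S:7][O:6]2)cc1` holds a new five-membered ring that runs C4, C2, N5, S7, O6 and back to C4. Two bonds form: C2-C4 joins the terminal carbon of the nitrile sulfide to the carbonyl carbon, and S7-O6 joins the sulfur to the carbonyl oxygen. No pair of atoms bonded on the left stands apart on the right. C4-O6 drops to a single bond, and C2-N5, a triple bond on the left, is a double bond on the right. N5 and S7 carry no formal charge in the product. C4 has four different neighbours there, namely the phenyl ring, the oxazole ring, C2 and O6, and it is a stereocentre drawn in one configuration. Each reaction energy is taken between the separate, relaxed molecules of the two sides; all energies are electronic energies in the gas phase; the geometries come from B3LYP-D3(BJ)/def2-SVP and stay the same at both levels. This step's reaction energy reads -10.3 kcal/mol at B3LYP-D3(BJ)/def2-SVP and -12.5 kcal/mol at B3LYP-D3(BJ)/def2-TZVP: the reaction energy shifts by -2.2 kcal/mol. Among the 63 steps counted for this class, the median shift is +2.9 kcal/mol and eight of ten fall between +2.2 kcal/mol and +3.5 kcal/mol; not among those counted, this step lies under that span. Given a further step of the class, its reaction energy at B3LYP-D3(BJ)/def2-SVP plus 2.9 kcal/mol stands for the one at B3LYP-D3(BJ)/def2-TZVP, give or take 0.7 kcal/mol, that span's farthest reach from its median; what the margin covers is the shift's spread among the counted steps, not the error of either level. Worked on this step, -10.3 kcal/mol plus 2.9 kcal/mol makes -7.4 kcal/mol; at B3LYP-D3(BJ)/def2-TZVP the calculation gives -12.5 kcal/mol, a gap of 5.1 kcal/mol, outside the margin. This step's reaction energy is better taken from ωB97M-V/def2-TZVP, which on the same geometries gives -23.7 kcal/mol.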